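`C[Si](C)(C)C[N+:2](=[CH2:3])[CH-:9]/[CH:7]=[CH:6]/C>>C[Si](C)(C)C[N:2]1[CH2:3][C@@H:6](C)[CH:7]=[CH:9]1`

`C/[CH:6]=[CH:7]/[CH-:9][N+:2](c1ccc(C#N)cc1)=[CH2:3]>>C[C@H:6]1[CH2:3][N:2](c2ccc(C#N)cc2)[CH:9]=[CH:7]1`

The two reactions drawn here belong to one class: read from left to right, each is a 1,5-electrocyclisation of a C-vinyl azomethine ylide.

The (trimethylsilyl)methyl member and the 4-cyanophenyl member share one reacting chain of five atoms, C3, N2, C9, C7 and C6, with a methyl group on the terminal atom C6. As drawn, C3 is a methylene carbon double-bonded to N2, which bears the positive formal charge; C9 bears the negative formal charge; C7 and C6 are joined by a carbon-carbon double bond. In both reactions C3-C6 forms and closes a five-membered ring of N2, C3, C6, C7 and C9. No bond breaks. In the same step N2-C3 drops to a single bond, C7-C6 drops to a single bond, and C9-C7 rises to a double bond, while both formal charges disappear. The one group that is changed stands on N2, next to C3, which gains the new bond. In the (trimethylsilyl)methyl member, N2 carries a methylene carbon that bears a trimethylsilyl group. In the 4-cyanophenyl member, N2 carries a benzene ring directly, with a cyano group at the para position. Each product is a neutral dihydropyrrole, with the methyl group on the stereocentre C6 and the varied group on N2.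

The level B3LYP-D3(BJ)/def2-SVP and the gas phase apply to every barrier here; the two barriers have the same kind of zero: the reactant at its lowest located minimum; gaps of 1.0 kcal/mol or less are left uncalled; one set of geometries, from B3LYP-D3(BJ)/def2-SVP, serves both kinds of energy, and the harmonic frequencies come from there too; to get the zero-point-corrected energy, the harmonic vibrations' zero-point energy is added to the electronic energy.

The (trimethylsilyl)methyl member comes to a barrier of 12.1 kcal/mol in electronic energy, the 4-cyanophenyl member to one of 8.4 kcal/mol; the 4-cyanophenyl member's is the lower by 3.7 kcal/mol.

The (trimethylsilyl)methyl member's barrier stands at 11.8 kcal/mol and the 4-cyanophenyl member's at 8.7 kcal/mol in the zero-point-corrected energy; the gap is 3.1 kcal/mol, and the lower barrier is the 4-cyanophenyl member's.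

Going from electronic energy to the zero-point-corrected energy, the barrier of the (trimethylsilyl)methyl member moves by -0.3 kcal/mol, that of the 4-cyanophenyl member by +0.3 kcal/mol: the gap (the 4-cyanophenyl member's barrier less the (trimethylsilyl)methyl member's) goes from -3.7 kcal/mol to -3.1 kcal/mol and so moves by 0.6 kcal/mol.

Taking the counted pairs of the class together, 141 pairs of 99 reactions, barriers move by 0.2 kcal/mol in the median, gaps by 0.1 kcal/mol, each taken without its sign; in eight of ten pairs the gap moves by 0.3 kcal/mol at most; counted over the 72 pairs whose gap is called in electronic energy: the same order in the zero-point-corrected energy in 71, the other order in none, too close to call in 1; this pair is among those counted.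

Where a further pair of the class comes in, take the gap in electronic energy as the estimate of the gap in the zero-point-corrected energy, usually to within 0.3 kcal/mol; the barriers themselves move at least twice as far: 0.2 kcal/mol in the median against 0.1 kcal/mol; none of these numbers says how accurate the harmonic treatment is.

This pair's own move of the gap, 0.6 kcal/mol, lies beyond the 0.3 kcal/mol that covers eight cases of ten; the 4-cyanophenyl member has the lower barrier in electronic energy and in the zero-point-corrected energy alike: the order holds.

How often such an estimate holds was counted on some computed cases of the class; for further cases it may hold less often.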